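A: On the left of `O=[S@:7]1[CH2:6][C:9](c2ccc(Br)cc2)=[CH:2][CH2:3][O:5]1>>O=[S:7]=[O:5].Brc1ccc([C:9](=[CH2:6])[CH:2]=[CH2:3])cc1`, S7 carries a doubly bonded oxygen and sits in the ring between C6 and O5. C6 is a methylene group next to C9, and C9 bears the bromophenyl group and a double bond to C2. C3 is a second methylene group, and it holds O5. These six atoms make a six-membered ring.

B: What has to change to reach the right-hand side?

A: C6-S7 breaks and C3-O5 breaks. C6-C9 rises to a double bond, C2-C3 rises to a double bond, O5-S7 rises to a double bond, and C9-C2 drops to a single bond. The sulfur leaves with both oxygens, and the four carbons stay behind as a chain with the aryl group on C9.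

A: The step drawn here, read from left to right, is a retro-hetero-Diels-Alder loss of sulfur dioxide from a sultine to a diene.

B: How high is the saddle point between those two ends? And what exactly does the word barrier count?

A: Unless something else is named, an energy here is an electronic energy at ωB97M-V/def2-TZVP on geometries from B3LYP-D3(BJ)/def2-SVP in the gas phase, and a barrier is counted from the reactant at its lowest located minimum. The calculation gives a 23.1 kcal/mol barrier in electronic energy above the reactant at its lowest located minimum at ωB97M-V/def2-TZVP//B3LYP-D3(BJ)/def2-SVP in the gas phase.

B: That is the bare electronic energy. What is the next kind?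

A: Zero-point energy is the vibrational energy a molecule keeps even in its lowest state. With that term included, the step has a 21.4 kcal/mol barrier in electronic energy with zero-point energy above the reactant at its lowest located minimum at ωB97M-V/def2-TZVP//B3LYP-D3(BJ)/def2-SVP in the gas phase.

B: And the thermal terms?

A: Enthalpy brings a 21.5 kcal/mol barrier in enthalpy above the reactant at its lowest located minimum at ωB97M-V/def2-TZVP//B3LYP-D3(BJ)/def2-SVP in the gas phase. Free energy brings a 21.7 kcal/mol barrier in free energy (harmonic, 1 atm) above the reactant at its lowest located minimum at ωB97M-V/def2-TZVP//B3LYP-D3(BJ)/def2-SVP in the gas phase.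

B: What of the low modes and the standard state?

A: With both changes, the step has a 21.4 kcal/mol barrier in free energy (low modes after Grimme, 1 M) above the reactant at its lowest located minimum at ωB97M-V/def2-TZVP//B3LYP-D3(BJ)/def2-SVP in the gas phase.

B: Now hold the geometries and change the method. What comes out?

A: Keeping the structures of the saddle point and of the minima on both sides as B3LYP-D3(BJ)/def2-SVP gave them, the barrier in electronic energy above the reactant at its lowest located minimum in the gas phase is 18.8 kcal/mol at B3LYP-D3(BJ)/def2-SVP, 19.3 kcal/mol at B3LYP/6-31G(d), 14.0 kcal/mol at B3LYP-D3(BJ)/def2-TZVP, 22.3 kcal/mol at ωB97X-D/def2-TZVP and 23.1 kcal/mol at ωB97M-V/def2-TZVP.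

B: And against the geometry's own level?

A: Set against B3LYP-D3(BJ)/def2-SVP, B3LYP-D3(BJ)/def2-TZVP//B3LYP-D3(BJ)/def2-SVP lowers the barrier, counted from the reactant at its lowest located minimum, by 4.8 kcal/mol, both in electronic energy in the gas phase.

B: What does a continuum solvent do to the barrier?

A: Going from the gas phase to the SMD (solvation model based on density) continuum model of acetonitrile at B3LYP-D3(BJ)/def2-SVP, in electronic energy, moves the barrier, counted from the reactant at its lowest located minimum, by 0.1 kcal/mol, which counts as about the same.

B: And the other solvent?

A: Going from the gas phase to the SMD (solvation model based on density) continuum model of toluene at B3LYP-D3(BJ)/def2-SVP, in electronic energy, moves the barrier, counted from the reactant at its lowest located minimum, by 0.4 kcal/mol, which counts as about the same.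

B: Where does the step lead?

A: The step carries a 9.5 kcal/mol reaction energy in electronic energy between the minima at the two ends of the path at B3LYP-D3(BJ)/def2-SVP in the gas phase. It carries an 8.1 kcal/mol reaction energy in electronic energy between the minima at the two ends of the path at ωB97M-V/def2-TZVP//B3LYP-D3(BJ)/def2-SVP in the gas phase.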